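`C/[CH:3]=[N:4]\[C:1](N)=[C:2](/C)O`

C3 carries a methyl group and one hydrogen, C1 an amino group, C2 a methyl group and a hydroxyl group: `C/[CH:3]=[N:4]\[C:1](N)=[C:2](/C)O>>C[CH:3]1[N:4]=[C:1](N)[C:2]1(C)O`. In this step a carbon-carbon bond forms, a carbon-nitrogen single bond becomes a double bond, a carbon-carbon double bond becomes a single bond and a carbon-nitrogen double bond becomes a single bond; the steps of its class, steps that start from one molecule, taken from a public data set and computed anew, all share this pattern of bonds between the same elements. Of a structure only the changing bonds, and which of them have an atom in common, decide on membership; 10 non-hydrogen atoms is the largest member's size. The reactant is one open chain, with the reacting atoms running C3, N4, C1, C2 along it. It has two double bonds, C3-N4 and C1-C2, linked through the single bond C1-N4, and N4 bears nothing beyond its two carbon neighbours. The amino group and the hydroxyl group stand on the two carbons of the same double bond, C1-C2. C2 and C3 are the two ends of this chain, and C2-C3 is the new bond between them. In the same step C1-C2 drops to a single bond, C1-N4 rises to a double bond and C3-N4 drops to a single bond. At the saddle point the reacting atoms form a ring of four atoms. What is new in the product `C[CH:3]1[N:4]=[C:1](N)[C:2]1(C)O` is a ring closed by C2-C3, in which C2 bears the hydroxyl group and the methyl group beside its two ring neighbours, C3 bears its methyl group and hydrogen beside its two, and the amino group on C1 now stands on a carbon doubly bonded to N4. On geometries from B3LYP-D3(BJ)/def2-SVP throughout: electronic energies in the gas phase, with barriers from the minimum at the reactant end of the path. 31.1 kcal/mol at B3LYP-D3(BJ)/def2-SVP, 32.1 kcal/mol at ωB97M-V/def2-TZVP: this step's barrier moves by +1.0 kcal/mol between the two. The 289 steps of its class computed alike show -0.8 kcal/mol in the median for that change, eight of ten between -3.4 kcal/mol and +0.7 kcal/mol: this step lies over the upper end of that span. The class's median move, -0.8 kcal/mol, is smaller than the allowance, so it is the allowance that counts; the barrier at ωB97M-V/def2-TZVP of a next step computed alike is estimated by its barrier at B3LYP-D3(BJ)/def2-SVP with the class's median added, give or take 2.6 kcal/mol: eight of ten or more of the counted steps lay inside. This step's own barriers, 31.1 kcal/mol at B3LYP-D3(BJ)/def2-SVP and 32.1 kcal/mol at ωB97M-V/def2-TZVP, differ by 1.0 kcal/mol; with the median added the sum reads 30.3 kcal/mol and misses by 1.8 kcal/mol: within the allowance; on this step the median added makes the miss larger, not smaller; that allowance is the span's longer side from the median: a step can lie beyond the end nearer the median and within the allowance. This step is itself among the 289 steps counted.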